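Nitro member, then methyl member: `C=C/[CH:2]=[N+:5](/C)[O-:6].C/[CH:1]=[CH:9]/[N+](=O)[O-]>>C=C[C@H:2]1[N:5](C)[O:6][C@H:1](C)[C@H:9]1[N+](=O)[O-]` and `C=C/[CH:2]=[N+:5](/C)[O-:6].C/[CH:9]=[CH:1]/C>>C=C[C@H:2]1[N:5](C)[O:6][C@H:1](C)[C@H:9]1C`.

One class holds both reactions shown: taken from left to right as drawn, either one is a 1,3-dipolar cycloaddition of a nitrone to an alkene.

One group is changed between the two: C9 carries a nitro group in the nitro member and a methyl group in the methyl member. Left-hand side, both members: two separate molecules. One of them is the same nitrone in each. Its C2 carries a vinyl group and is double-bonded to N5, and N5 holds a methyl group, a positive formal charge and O6, which has a negative formal charge. The other is an alkene with a double bond between C1 and C9, and C1 carries a methyl group in both members. Right-hand side, both members: one molecule with a five-membered ring, running C2, N5, O6, C1, C9 and back to C2. New there are C2-C9 and O6-C1, so two bonds form. C2-N5 drops to a single bond. C9-C1 drops to a single bond as well. N5 and O6 have lost their formal charges. Note for later: on both sides the changed group sits directly on C9, an atom whose bonds change.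

Right-hand side less left-hand side, taken between the separate, relaxed molecules of the two sides: that is either member's reaction energy; the reaction energies compared are electronic ones, for the gas phase; at neither level is a structure relaxed again: reactants and products stand as optimised at B3LYP-D3(BJ)/def2-SVP; lower means more negative or less positive, and a lower member is named only where the two differ by more than 1.0 kcal/mol.

The reaction energies at B3LYP/def2-SVP are -13.1 kcal/mol (the nitro member) and -16.4 kcal/mol (the methyl member); the methyl member's reaction energy is the lower of the two, by 3.3 kcal/mol.

The nitro member's reaction energy at B3LYP-D3(BJ)/def2-SVP amounts to -21.9 kcal/mol, the methyl member's to -24.1 kcal/mol; the two differ by 2.2 kcal/mol, with the methyl member the lower.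

The methyl member's reaction energy less the nitro member's equals the energy of an exchange on paper, in which the methyl member's reaction runs forwards and the nitro member's backwards.

The shifts from B3LYP/def2-SVP to B3LYP-D3(BJ)/def2-SVP are -8.8 kcal/mol (the nitro member) and -7.7 kcal/mol (the methyl member): the difference goes from -3.3 kcal/mol to -2.2 kcal/mol, a change of 1.1 kcal/mol.

For this class the count runs over 542 pairs, which draw on 654 reactions: the median sizes are 7.2 kcal/mol for the shift of a reaction energy and 0.6 kcal/mol for the change of a difference; in eight pairs out of ten the change stays at 1.2 kcal/mol or less; ranking is possible at B3LYP/def2-SVP for 382 pairs: at B3LYP-D3(BJ)/def2-SVP the ranking comes out the same in 344, opposite in 2, too close to call in 36; this pair was itself counted for the class.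

For one more pair from the class, no correction is applied: the difference at B3LYP/def2-SVP is taken over at B3LYP-D3(BJ)/def2-SVP, and eight times out of ten that misses by 1.2 kcal/mol or less; the lower member stays the lower in 344 of 382 pairs that can be ranked; one reaction energy alone shifts by 7.2 kcal/mol in the median, at least double the 0.6 kcal/mol of a difference; the accuracy of either level is not what these counts test.

Carried over unchanged, this pair's difference would be off by 1.1 kcal/mol, within the 1.2 kcal/mol allowed; at B3LYP/def2-SVP as at B3LYP-D3(BJ)/def2-SVP, the lower reaction energy belongs to the methyl member.

How often such an estimate holds was counted on some computed cases of the class; for further cases it may hold less often.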